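One bond has to break in `CCC(=O)[C:6]1=[CH:7][O:1][C:8]1(C)C>>CCC(=O)[C:6]([CH:7]=[O:1])=[C:8](C)C`: O1-C8. None is drawn as forming. Around the ring, as drawn, O1-C7 rises to a double bond, C6-C8 rises to a double bond, and C7-C6 drops to a single bond. The drawn product is an open chain: C7 and O1 make up an aldehyde end, and C8 keeps its two methyl groups at the far end of a carbon-carbon double bond.

What differs between the two reactions? Only the group on C6. One member carries a propanoyl group there, `CCC(=O)[C:6]1=[CH:7][O:1][C:8]1(C)C`; the other carries a 4-nitrophenyl group, `C[C:8]1(C)[O:1][CH:7]=[C:6]1c1ccc([N+](=O)[O-])cc1`. The ring and the two methyl groups on C8 are the same in both. C6 keeps its three neighbours through the step, and one of those neighbours is C8, an end of the bond that breaks. The change stands next to a reacting atom.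

Does the group on C6 change the height of the barrier, and in which direction? For this question and all that come after it, read every energy as electronic energy at ωB97M-V/def2-TZVP on geometries from B3LYP-D3(BJ)/def2-SVP in the gas phase unless the sentence names something else, and every barrier as measured from the reactant at its lowest located minimum. In the calculation, from the propanoyl member to the 4-nitrophenyl member the barrier in electronic energy above the reactant at its lowest located minimum at ωB97M-V/def2-TZVP//B3LYP-D3(BJ)/def2-SVP in the gas phase goes up by 4.1 kcal/mol, from 23.5 kcal/mol to 27.6 kcal/mol.

What do the two transition states look like? The charges are IAO charges and the bond orders are of Wiberg's kind, in the IAO basis, at B3LYP-D3(BJ)/def2-SVP. As for the position of the saddle point, the transition state is late in both members.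

The breaking bond has two ends, and the varied group leads a chemist to C8 to begin with, the end directly beside C6. What charge does this carbon carry at the saddle point? Here, the charge on C8 at the transition state of the 4-nitrophenyl member, 0.28 e, is more negative than that at the transition state of the propanoyl member, 0.31 e.

The other end is O1, the atom that leaves C8 and stays on C7. It is one atom further from the varied group along either side of the ring. What charge does the oxygen carry? The charge on O1 at the transition state of the propanoyl member, -0.45 e, and that at the transition state of the 4-nitrophenyl member, -0.44 e, are about the same.

Where does the step end? The two products, `CCC(=O)[C:6]([CH:7]=[O:1])=[C:8](C)C` and `C[C:8](C)=[C:6]([CH:7]=[O:1])c1ccc([N+](=O)[O-])cc1`, are both open chains, and each still carries its own group on C6. The reaction energy in electronic energy between the reactant and the product, each at its lowest located minimum at ωB97M-V/def2-TZVP//B3LYP-D3(BJ)/def2-SVP in the gas phase for the propanoyl member, -12.9 kcal/mol, is higher than that for the 4-nitrophenyl member, -15.5 kcal/mol.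

And the barriers at the level that supplied the geometries? The barrier in electronic energy above the reactant at its lowest located minimum at B3LYP-D3(BJ)/def2-SVP in the gas phase for the 4-nitrophenyl member, 23.6 kcal/mol, is higher than that for the propanoyl member, 19.7 kcal/mol.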